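`CC(=O)c1cccc(-[c:2]2[n:6][s:3][c:8](=O)[o:4]2)c1>>CC(=O)c1cccc([C:2]#[N+:6][S-:3])c1.O=[C:8]=[O:4]`

`CCOc1cccc(-[c:2]2[n:6][s:3][c:8](=O)[o:4]2)c1>>CCOc1cccc([C:2]#[N+:6][S-:3])c1.O=[C:8]=[O:4]`

The two reactions shown share their class: either one, taken from left to right as drawn, is a loss of carbon dioxide from a 1,3,4-oxathiazol-2-one to a nitrile sulfide.

The acetyl member and the ethoxy member share one kind of left-hand side: a single molecule built on a five-membered heterocycle that carries a carbonyl oxygen and a substituted benzene ring. Around the heterocycle run C2, N6, S3, C8 and O4, with the carbonyl oxygen on C8 and the benzene ring on C2. The right-hand side of each reaction holds two separate molecules. One is carbon dioxide, made up of C8, O4 and the carbonyl oxygen. The other is a nitrile sulfide, an open chain in which the benzene ring carries C2, C2 carries N6 and N6 carries S3, with a formal positive charge on N6 and a formal negative charge on S3. C2-O4 breaks and S3-C8 breaks. C8-O4 rises to a double bond, and C2-N6 rises to a triple bond. The one group that differs is the substituent on the benzene ring: an acetyl group, joined through its carbonyl carbon, in the acetyl member, and an ethoxy group, joined through its oxygen, in the ethoxy member. On each side of both reactions this group stands meta to the ring carbon that bears C2, further off from the atoms whose bonds change.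

One definition serves both members: right-hand side less left-hand side, taken between the separate, relaxed molecules of the two sides; two reaction energies within 1.0 kcal/mol of each other are too close to call; otherwise the more negative one is named as the lower; only the kind of energy changes; level and medium stay B3LYP-D3(BJ)/def2-SVP and the gas phase; reactants and products keep the structures optimised at B3LYP-D3(BJ)/def2-SVP, where their harmonic frequencies are computed as well; in the zero-point-corrected energy each molecule's electronic energy is raised by the zero-point energy of its harmonic vibrations.

For the reaction energy in electronic energy the calculation returns 15.1 kcal/mol for the acetyl member and 14.0 kcal/mol for the ethoxy member; the difference comes to 1.1 kcal/mol, and the lower value belongs to the ethoxy member.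

The acetyl member has a reaction energy of 12.6 kcal/mol in the zero-point-corrected energy, the ethoxy member one of 11.4 kcal/mol; the difference comes to 1.2 kcal/mol, and the lower value belongs to the ethoxy member.

On paper, the ethoxy member's reaction forwards and the acetyl member's backwards add up to an exchange, whose energy is the ethoxy member's reaction energy less the acetyl member's.

As the kind of energy changes, the acetyl member's reaction energy shifts by -2.5 kcal/mol, the ethoxy member's by -2.6 kcal/mol: the difference goes from -1.1 kcal/mol to -1.2 kcal/mol, a change of 0.1 kcal/mol.

In this class, where 189 pairs of 157 reactions are counted, one reaction energy shifts by 2.5 kcal/mol and a pair's difference by 0.1 kcal/mol (median sizes); in eight pairs out of ten the difference changes by 0.1 kcal/mol at most; of 50 pairs with a lower member in electronic energy, that member is still the lower in the zero-point-corrected energy in 48, the other one in none, and the call is too close in 2; that count includes this pair.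

For a pair of the class that was not counted, take the difference as it stands in electronic energy and use that value in the zero-point-corrected energy: eight pairs out of ten stay within 0.1 kcal/mol; the lower member stays the lower in 48 of 50 pairs that can be ranked; one reaction energy alone shifts by 2.5 kcal/mol in the median, at least double the 0.1 kcal/mol of a difference; the accuracy of the harmonic treatment is not what these counts test.

This pair: a change of 0.1 kcal/mol in the difference, within the 0.1 kcal/mol that covers eight pairs in ten; the ranking is the same both times: the ethoxy member lies lower in electronic energy and in the zero-point-corrected energy.

How often such an estimate holds was counted on some computed cases of the class; for further cases it may hold less often.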